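What does "the barrier" mean for the reaction `CC(=O)O/[CH:5]=[CH:9]/[CH:4]=[CH:7]/C.O=C[CH:3]=[CH2:8]>>CC(=O)O[C@@H:5]1[CH:9]=[CH:4][C@H:7](C)[C@@H:3](C=O)[CH2:8]1`? Two bonds have to form, C7-C3 and C5-C8, and none breaks. C4-C9 rises to a double bond, while C7-C4, C9-C5 and C3-C8 drop to single bonds. In the product a ring of six carbon atoms has closed, with the ester oxygen on C5, the methyl group on C7 and the aldehyde group on C3. The saddle point between these structures is exo, with the aldehyde carbonyl group s-cis to the C3-C8 double bond, and its reacting atoms form a ring of six atoms. How high is that saddle point? In which kind of energy is its height given, and from which zero is it counted?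

Barriers are counted from the separated molecules; unless something else is named they are given in electronic energy, in the gas phase, at ωB97M-V/def2-TZVP//B3LYP-D3(BJ)/def2-SVP. The calculation assigns the step a barrier of 19.4 kcal/mol in electronic energy above the separated molecules at ωB97M-V/def2-TZVP//B3LYP-D3(BJ)/def2-SVP in the gas phase. Zero-point energy is the next kind to place, and with it the step has a barrier of 21.4 kcal/mol in electronic energy with zero-point energy above the separated molecules at ωB97M-V/def2-TZVP//B3LYP-D3(BJ)/def2-SVP in the gas phase. Enthalpy comes next, with a barrier of 20.5 kcal/mol in enthalpy above the separated molecules at ωB97M-V/def2-TZVP//B3LYP-D3(BJ)/def2-SVP in the gas phase. For free energy the same saddle point carries a barrier of 34.6 kcal/mol in free energy (harmonic, 1 atm) above the separated molecules at ωB97M-V/def2-TZVP//B3LYP-D3(BJ)/def2-SVP in the gas phase. Put as a shift, going from electronic energy to free energy (harmonic, 1 atm) at B3LYP-D3(BJ)/def2-SVP in the gas phase raises the barrier, counted from the separated molecules, by 15.2 kcal/mol. The treatment of the low modes is a further choice, and here the step carries a barrier of 35.0 kcal/mol in free energy (low modes after Grimme, 1 atm) above the separated molecules at ωB97M-V/def2-TZVP//B3LYP-D3(BJ)/def2-SVP in the gas phase.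

For a dissolved species, the standard state is the fixed concentration to which its free energy is referred, in place of a fixed gas pressure. On that footing the two free energies read a barrier of 32.7 kcal/mol in free energy (harmonic, 1 M) above the separated molecules at ωB97M-V/def2-TZVP//B3LYP-D3(BJ)/def2-SVP in the gas phase and a barrier of 33.1 kcal/mol in free energy (low modes after Grimme, 1 M) above the separated molecules at ωB97M-V/def2-TZVP//B3LYP-D3(BJ)/def2-SVP in the gas phase.

All of these count from the separated molecules. The two partners also form a complex, and that complex offers a second zero. Counted from it, the step has a barrier of 18.1 kcal/mol in electronic energy above the complex of the two partners at ωB97M-V/def2-TZVP//B3LYP-D3(BJ)/def2-SVP in the gas phase. The free energy from this same zero comes to a barrier of 22.0 kcal/mol in free energy (harmonic, 1 atm) above the complex of the two partners at ωB97M-V/def2-TZVP//B3LYP-D3(BJ)/def2-SVP in the gas phase. How far apart do the two zeros lie? Counted from the complex of the two partners the barrier in electronic energy at B3LYP-D3(BJ)/def2-SVP in the gas phase is 1.2 kcal/mol higher than counted from the separated molecules. Keep basis-set superposition in mind: with a double-zeta basis, partners that sit close use each other's basis functions, so the complex and the saddle point both come out a few kcal/mol too low relative to the separated molecules.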